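`C[N:9](C)[CH2:1][CH2:5][C:8]#N`

Two methyl groups and the methylene carbon C1 sit on the amine nitrogen N9 of the reactant; C1 is joined to a second methylene carbon, C5, and C5 bears a cyano group through its carbon C8, as drawn in `C[N:9](C)[CH2:1][CH2:5][C:8]#N>>[CH2:5]=[CH2:1].C[N:9](C)[C:8]#N`. In this step, as in every member of its class, a carbon-nitrogen bond forms, a carbon-carbon bond breaks, a carbon-nitrogen bond breaks and a carbon-carbon single bond becomes a double bond; the members are steps that start from one molecule, all from two public data sets and recomputed here. The sorting looks at the changing bonds and at which of them share an atom, at nothing beyond in the molecule; the members hold up to 10 non-hydrogen atoms. The reactant `C[N:9](C)[CH2:1][CH2:5][C:8]#N` is one open chain, without a ring and without a formal charge. N9 bears no hydrogen, and the only neighbours of C8 are C5 and the cyano nitrogen. Four atoms react: N9, C1, C5 and C8. In the same step N9-C8 forms, C5-C8 breaks, C1-N9 breaks, and C1-C5 rises to a double bond. At the saddle point these reacting atoms form a ring of four atoms, in the sequence N9, C1, C5, C8. Two molecules come out of the step. One is ethene, `[CH2:5]=[CH2:1]`, whose new double bond joins C1 and C5, each now bearing two hydrogens and no other heavy atom than its partner. The other is dimethylcyanamide, `C[N:9](C)[C:8]#N`, in which N9 now bears the cyano carbon C8 in place of C1. Counted from the minimum at the reactant end of the path: electronic energies, gas phase, geometries from B3LYP-D3(BJ)/def2-SVP throughout. At M06-2X/def2-TZVP this step's barrier is 82.5 kcal/mol, at ωB97M-V/def2-TZVP 82.2 kcal/mol: a move by -0.3 kcal/mol. Of its class 419 steps are computed alike: for them that move has a median of +0.1 kcal/mol, and eight of ten lie between -1.2 kcal/mol and +1.2 kcal/mol: this step lies inside that span. A small median move, +0.1 kcal/mol: the allowance is what to mind; the barrier at ωB97M-V/def2-TZVP of a next step computed alike is estimated by its barrier at M06-2X/def2-TZVP with the class's median added, give or take 1.3 kcal/mol: it held in eight of ten or more of these steps. This step's own barriers, 82.5 kcal/mol at M06-2X/def2-TZVP and 82.2 kcal/mol at ωB97M-V/def2-TZVP, differ by 0.3 kcal/mol; with the median added the sum reads 82.6 kcal/mol and misses by 0.4 kcal/mol: within the allowance; on this step the median added makes the miss larger, not smaller. This step is one of the 419 steps counted.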